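How high is the barrier when this ring moves? Start with the drawing: `CC(C)[C@@H]1CC[C@@H](C)[C@@]23CC[C@](C)([O:10][C@@H:8]4[O:4][C@H:14]([CH2:2][OH:1])[C@@H:12]([OH:3])[C@H:13]([OH:11])[C@H:9]4[O:6]C(=O)/C=C/c4ccccc4)[C@@H]2[C@@H]13`. Geometries and energies were computed with OrbMol v2, a neural network potential. The ring to watch is C8-C9-C13-C12-C14-O4, a sugar ring closed through O4. What happens here is a tetrahydropyran ring leaving its chair. O10 on C8 links it to a terpene skeleton, O6 on C9 carries a cinnamoyl ester, O11 on C13 and O3 on C12 are hydroxyl oxygens, and C14 holds the hydroxymethyl arm C2-O1. The chair is the one in which O10 on C8 is equatorial, O6 on C9 is equatorial, O11 on C13 is equatorial, O3 on C12 is equatorial and C2 on C14 is equatorial.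

The forecaster, seeing only the drawing and the motion, reasoned that a chair with every ring substituent equatorial was already the ring's best arrangement, so the twist-boat had to lie clearly uphill. The way there seemed to lead through a region where several ring torsions approached eclipsing, and the oxygen substituents on C9, C13 and C12, forced past one another, were taken to set most of the barrier. O4 was thought to ease the torsional cost a little while the substituents added some back, which left a barrier typical of a substituted ring with an oxygen in it. The hydroxyl groups at O3 and O11 looked able to form a weak chain of hydrogen bonds toward O6 and O1, and the forecaster judged that this chain would partly break on the way and re-form in the twist-boat, recovering some energy at the end. O10 seemed to gain something by moving toward a more axial position on C8, which helped the twist form. The terpene group on O10 and the cinnamoyl ester on O6, sitting side by side, were thought to swing apart at a small penalty. The hydroxymethyl arm on C14 was pictured rotating to keep its hydrogen bond.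

Now the calculation. The ring starts as a chair and ends as a twist-boat. Read electronic energy, gas phase, counted from the starting minimum. The path crosses a saddle point 6.8 kcal/mol above the start. Only one starting conformer was followed. The forecast of 10.5 kcal/mol for the barrier was 3.7 kcal/mol too high. The second minimum sits 4.0 kcal/mol above the first, and the path has a barrier of 2.8 kcal/mol for the way back. For end minus start the guess was 6.0 kcal/mol, 2.0 kcal/mol too high. The potential was fitted to reproduce ωB97M-V/def2-TZVPD. In the chair H3···O1 is 2.1 Å, at the saddle point 2.2 Å, in the twist-boat 3.4 Å. For this contact, the guesses that the chain would re-form in the twist-boat and that the hydroxymethyl arm would keep its hydrogen bond did not hold. The ring's puckering amplitude moves from 0.56 Å through 0.56 Å at the saddle point to 0.72 Å. C12-O3 turns as well on the way, and C13-O11 turns as well on the way. Other ways out of this chair, and the other chair, were not computed.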